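I start with the two structures. `Cl[C:6]#[N+:5][O-:2]` is a chain of three reacting atoms: O2 carries the negative formal charge, N5 the positive one, and C6 bears a chlorine. `C[C:9]1=[CH:7]CCC1=O` is a five-membered ring ketone. Its double bond runs between C9 and C7. C9 bears a methyl group and sits next to the carbonyl carbon. C7 bears a hydrogen and sits next to a methylene group.

Now the product, `C[C@:9]12C(=O)CC[C@H:7]1[O:2][N:5]=[C:6]2Cl`. I read the changes off the drawing. C6-C9 forms. O2-C7 forms. C9-C7 drops to a single bond. The triple bond C6-N5 is drawn as a double bond in the product. The chlorine stays on C6, and the methyl group stays on C9, which is now a ring-fusion carbon. At the saddle point the reacting atoms O2, N5, C6, C9 and C7 form a ring of five atoms.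

The saddle point and the minima on both sides were optimised at B3LYP-D3(BJ)/def2-SVP. Every other level is a single point on those geometries.

What is open? How high is the barrier at the geometry's own level? What does each other level give for it? How far does each stand from the geometry's own level, and in which direction?

I fix the convention before any energy: barriers are counted from the separated molecules; unless something else is named they are given in electronic energy, in the gas phase, at B3LYP-D3(BJ)/def2-SVP.

The barriers come next, one level after another: on the geometries optimised at B3LYP-D3(BJ)/def2-SVP, the saddle point's and those of the minima on both sides, the barrier in electronic energy above the separated molecules in the gas phase comes to 3.7 kcal/mol at B3LYP-D3(BJ)/def2-SVP, 10.7 kcal/mol at B3LYP/6-31G(d), 8.3 kcal/mol at M06-2X/6-311+G(d,p) and 7.8 kcal/mol at M06-2X/6-31G(d).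

Now the reaction energies, in the same order of levels. At the geometry's own level I have a -48.2 kcal/mol reaction energy in electronic energy between the separate, relaxed molecules of the two sides at B3LYP-D3(BJ)/def2-SVP in the gas phase. Next stands a -44.5 kcal/mol reaction energy in electronic energy between the separate, relaxed molecules of the two sides at B3LYP/6-31G(d)//B3LYP-D3(BJ)/def2-SVP in the gas phase. Then comes a -56.2 kcal/mol reaction energy in electronic energy between the separate, relaxed molecules of the two sides at M06-2X/6-311+G(d,p)//B3LYP-D3(BJ)/def2-SVP in the gas phase. The remaining level yields a -59.4 kcal/mol reaction energy in electronic energy between the separate, relaxed molecules of the two sides at M06-2X/6-31G(d)//B3LYP-D3(BJ)/def2-SVP in the gas phase.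

Only the shifts of the barrier remain. Set against B3LYP-D3(BJ)/def2-SVP, B3LYP/6-31G(d)//B3LYP-D3(BJ)/def2-SVP raises the barrier, counted from the separated molecules, by 7.0 kcal/mol, both in electronic energy in the gas phase. Set against B3LYP-D3(BJ)/def2-SVP, M06-2X/6-311+G(d,p)//B3LYP-D3(BJ)/def2-SVP raises the barrier, counted from the separated molecules, by 4.6 kcal/mol, both in electronic energy in the gas phase. Set against B3LYP-D3(BJ)/def2-SVP, M06-2X/6-31G(d)//B3LYP-D3(BJ)/def2-SVP raises the barrier, counted from the separated molecules, by 4.2 kcal/mol, both in electronic energy in the gas phase.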